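Read from `CCC(=O)[N-:1][N+:2](C)=[CH2:3].[CH:8]#[CH:4]>>CCC(=O)[N:1]1[N:2](C)[CH2:3][CH:8]=[CH:4]1`, the bonds to be made are C3-C8 and N1-C4; C3-N2 drops to a single bond, and the C8-C4 triple bond becomes a double bond. The step drawn here, read from left to right, is a 1,3-dipolar cycloaddition of an azomethine imine to an alkyne. The azomethine imine `CCC(=O)[N-:1][N+:2](C)=[CH2:3]` has a formal negative charge on N1, and a propanoyl group is bonded to that nitrogen through its carbonyl carbon. N2 carries the formal positive charge and a methyl group, and it stands between N1 and C3, a methylene carbon. The alkyne `[CH:8]#[CH:4]` is acetylene, with one hydrogen on C8 and one on C4. The product `CCC(=O)[N:1]1[N:2](C)[CH2:3][CH:8]=[CH:4]1` has no formal charges and holds a five-membered ring of N1, N2, C3, C8 and C4. In this ring N1 is an amide nitrogen and N2 a neutral amine nitrogen, while C3 is a methylene carbon flanked by N2 and C8.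

All barriers rest on electronic energies from B3LYP-D3(BJ)/def2-SVP; the zero of every barrier is the separated molecules; every structure stays as optimised in the gas phase; a solvent model changes the energy alone. For this step the calculation gives a barrier of 7.8 kcal/mol in the gas phase and of 9.2 kcal/mol in a conductor-like polarizable continuum model of toluene: a change of +1.4 kcal/mol. Looking at all 187 counted steps of this class, this change of medium moves the barrier by +1.7 kcal/mol in the median; +1.0 kcal/mol to +3.0 kcal/mol covers eight of ten steps; this step is one of the counted; it lies within that span. When a further step of the class is taken up, the class's rule gives that step's barrier in the conductor-like model of toluene as the one in the gas phase plus 1.7 kcal/mol, plus or minus 1.3 kcal/mol, the farthest that the span runs from its median; that margin is on the change of medium alone; at 1.3 kcal/mol the margin is over half of the median's 1.7 kcal/mol: the rule says which way the barrier shifts rather than how far. This step's barrier by the rule is 7.8 kcal/mol plus 1.7 kcal/mol, which is 9.5 kcal/mol; the barrier computed in the conductor-like model of toluene is 9.2 kcal/mol, and that leaves 0.3 kcal/mol, inside the margin; with nothing added the gap would be 1.4 kcal/mol.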